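Look first at what is drawn: `CC(=O)N[c:2]1o[cH:8][cH:1][cH:6]1.C1COC([CH:5]=[O:3])O1>>CC(=O)N[C@:2]12O[C@H:8]([CH:1]=[CH:6]1)[O:3][C@H:5]2C1OCCO1`. On the left, C2 of the furan ring carries the nitrogen of an acetamide group and sits next to the ring oxygen. C8, on the other side of that oxygen, carries a hydrogen. What about the partner? Its aldehyde carbon C5 carries a hydrogen and a five-membered ring with two oxygen atoms, and O3 is the aldehyde oxygen. As drawn, from left to right, this step is a hetero-Diels-Alder reaction of a diene with a heterodienophile.

Which bonds change? Two bonds form: C2-C5 forms between the carbon bearing the nitrogen and the aldehyde carbon, and C8-O3 forms between the other ring carbon and the aldehyde oxygen. C5-O3 drops to a single bond. C6-C1 rises to a double bond, while C2-C6 and C1-C8 each drop to a single bond. The old ring oxygen stays bonded to C2 and C8.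

The saddle point and the minima on both sides were optimised at B3LYP-D3(BJ)/def2-SVP. At the saddle point the reacting atoms form a ring of six atoms, and the shape is exo. Every other level you meet now is a single point on those geometries. So two questions are open for you: how high is the barrier at each level, and how far do the numbers differ from one level to the next?

The level is B3LYP-D3(BJ)/def2-SVP in the gas phase, the energies are given in electronic energy and a barrier is counted from the separated molecules, unless something else is named. How high is the saddle point, then? The calculation finds a barrier of 15.5 kcal/mol at B3LYP-D3(BJ)/def2-SVP in the gas phase, in electronic energy, above the separated molecules. The first single point gives a barrier of 22.7 kcal/mol at B3LYP/6-31G(d)//B3LYP-D3(BJ)/def2-SVP in the gas phase, in electronic energy, above the separated molecules. Your second one comes to a barrier of 12.1 kcal/mol at PBE0-D3(BJ)/def2-SVP//B3LYP-D3(BJ)/def2-SVP in the gas phase, in electronic energy, above the separated molecules. The third brings a barrier of 18.5 kcal/mol at ωB97M-V/def2-TZVP//B3LYP-D3(BJ)/def2-SVP in the gas phase, in electronic energy, above the separated molecules.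

Now the two ends of the step. How do the product and the separate reactants lie? You start from a reaction energy of -1.2 kcal/mol at B3LYP-D3(BJ)/def2-SVP in the gas phase, in electronic energy, between the separate, relaxed molecules of the two sides. Next comes a reaction energy of 5.4 kcal/mol at B3LYP/6-31G(d)//B3LYP-D3(BJ)/def2-SVP in the gas phase, in electronic energy, between the separate, relaxed molecules of the two sides. The second single point yields a reaction energy of -8.8 kcal/mol at PBE0-D3(BJ)/def2-SVP//B3LYP-D3(BJ)/def2-SVP in the gas phase, in electronic energy, between the separate, relaxed molecules of the two sides. For the third, you have a reaction energy of -4.9 kcal/mol at ωB97M-V/def2-TZVP//B3LYP-D3(BJ)/def2-SVP in the gas phase, in electronic energy, between the separate, relaxed molecules of the two sides.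

What is each shift against the level of the geometry? Take the barriers in the same order. To begin, in electronic energy in the gas phase, the change from B3LYP-D3(BJ)/def2-SVP to B3LYP/6-31G(d)//B3LYP-D3(BJ)/def2-SVP raises the barrier, counted from the separated molecules, by 7.2 kcal/mol. Next in line, in electronic energy in the gas phase, the change from B3LYP-D3(BJ)/def2-SVP to PBE0-D3(BJ)/def2-SVP//B3LYP-D3(BJ)/def2-SVP lowers the barrier, counted from the separated molecules, by 3.4 kcal/mol. And for the third single point, in electronic energy in the gas phase, the change from B3LYP-D3(BJ)/def2-SVP to ωB97M-V/def2-TZVP//B3LYP-D3(BJ)/def2-SVP raises the barrier, counted from the separated molecules, by 3.0 kcal/mol.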